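How high is the barrier of this step, and what exactly does that number stand for?

Let us read the structures. In `C=C[C:9]#[N+:3][O-:7]`, C9 carries the vinyl group and is bonded to N3, which is bonded to O7. In `COC(=O)[C:5]1=[CH:8]C(=O)C=CC1=O`, C5 carries the ester group and has a ring carbonyl group beside it, while C8 carries one hydrogen and has the other ring carbonyl group beside it. Both atoms belong to a six-membered ring. C9-C5 and O7-C8 form in this step, so a five-membered ring closes, C9-N3 drops from a triple to a double bond, and C5-C8 drops to a single bond.

The step drawn here, read from left to right, is a 1,3-dipolar cycloaddition of a nitrile oxide to an alkene.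

The forecaster reasoned that the two ring carbonyl groups and the ester group would make C5-C8 a very willing partner. It thought the vinyl group would make the dipole a little less reactive. The forecaster expected some cost for building the quaternary centre at C5. It reasoned that trading pi bonding for two new sigma bonds would release energy. It expected lost conjugation to give part of that back.

Before any number, we need a convention. Energies are given in electronic energy at ωB97M-V/def2-TZVP//B3LYP-D3(BJ)/def2-SVP in the gas phase, unless something else is named, and a barrier is counted from the separated molecules. For this saddle point, the calculation gives a 7.2 kcal/mol barrier in electronic energy above the separated molecules at ωB97M-V/def2-TZVP//B3LYP-D3(BJ)/def2-SVP in the gas phase. On the height of the step, the blind forecast of 9.0 kcal/mol for the barrier in electronic energy above the separated molecules at ωB97M-V/def2-TZVP//B3LYP-D3(BJ)/def2-SVP in the gas phase was 1.8 kcal/mol too high, which counts as a hit. Across the whole step, the calculation finds a -42.1 kcal/mol reaction energy in electronic energy between the separate, relaxed molecules of the two sides at ωB97M-V/def2-TZVP//B3LYP-D3(BJ)/def2-SVP in the gas phase. The blind forecast of -35.0 kcal/mol for the reaction energy in electronic energy between the separate, relaxed molecules of the two sides at ωB97M-V/def2-TZVP//B3LYP-D3(BJ)/def2-SVP in the gas phase was 7.1 kcal/mol too high.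

That barrier is a bare electronic energy, and other kinds of energy can be quoted for the very same saddle point. With zero-point energy included, the saddle point stands at an 8.1 kcal/mol barrier in electronic energy with zero-point energy above the separated molecules at ωB97M-V/def2-TZVP//B3LYP-D3(BJ)/def2-SVP in the gas phase. Enthalpy comes next, with a 7.5 kcal/mol barrier in enthalpy above the separated molecules at ωB97M-V/def2-TZVP//B3LYP-D3(BJ)/def2-SVP in the gas phase.

The free energy of activation is the difference in Gibbs free energy between the saddle point and the separated reactants, at a chosen temperature and standard state. For this step, the calculation reports a 21.4 kcal/mol barrier in free energy (harmonic, 1 atm) above the separated molecules at ωB97M-V/def2-TZVP//B3LYP-D3(BJ)/def2-SVP in the gas phase. Treating the low modes after Grimme brings a 22.0 kcal/mol barrier in free energy (low modes after Grimme, 1 atm) above the separated molecules at ωB97M-V/def2-TZVP//B3LYP-D3(BJ)/def2-SVP in the gas phase. Changing the standard state leads to a 19.5 kcal/mol barrier in free energy (harmonic, 1 M) above the separated molecules at ωB97M-V/def2-TZVP//B3LYP-D3(BJ)/def2-SVP in the gas phase and, with the Grimme treatment, to a 20.1 kcal/mol barrier in free energy (low modes after Grimme, 1 M) above the separated molecules at ωB97M-V/def2-TZVP//B3LYP-D3(BJ)/def2-SVP in the gas phase.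

Now let the method change while the structures stay put. Keeping the structures of the saddle point and of the minima on both sides as B3LYP-D3(BJ)/def2-SVP gave them, the barrier in electronic energy above the separated molecules in the gas phase is 2.4 kcal/mol at B3LYP-D3(BJ)/def2-SVP, 11.8 kcal/mol at B3LYP/6-31G(d), 11.0 kcal/mol at M06-2X/def2-TZVP, 8.9 kcal/mol at ωB97X-D/6-311+G(d,p) and 7.2 kcal/mol at ωB97M-V/def2-TZVP. Set against the level that produced the geometries, the shifts can be read one at a time. In electronic energy in the gas phase, the change from B3LYP-D3(BJ)/def2-SVP to B3LYP/6-31G(d)//B3LYP-D3(BJ)/def2-SVP raises the barrier, counted from the separated molecules, by 9.4 kcal/mol. In electronic energy in the gas phase, the change from B3LYP-D3(BJ)/def2-SVP to M06-2X/def2-TZVP//B3LYP-D3(BJ)/def2-SVP raises the barrier, counted from the separated molecules, by 8.6 kcal/mol. In electronic energy in the gas phase, the change from B3LYP-D3(BJ)/def2-SVP to ωB97X-D/6-311+G(d,p)//B3LYP-D3(BJ)/def2-SVP raises the barrier, counted from the separated molecules, by 6.5 kcal/mol.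

Solvent comes last, with two continuum treatments for each of two solvents. Going from the gas phase to a conductor-like polarizable continuum model of toluene at B3LYP-D3(BJ)/def2-SVP, in electronic energy, raises the barrier, counted from the separated molecules, by 1.1 kcal/mol. Going from the gas phase to the SMD (solvation model based on density) continuum model of toluene at B3LYP-D3(BJ)/def2-SVP, in electronic energy, raises the barrier, counted from the separated molecules, by 2.8 kcal/mol. Going from the gas phase to a conductor-like polarizable continuum model of acetonitrile at B3LYP-D3(BJ)/def2-SVP, in electronic energy, raises the barrier, counted from the separated molecules, by 2.1 kcal/mol. Going from the gas phase to the SMD (solvation model based on density) continuum model of acetonitrile at B3LYP-D3(BJ)/def2-SVP, in electronic energy, raises the barrier, counted from the separated molecules, by 2.8 kcal/mol.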